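Look at the groups on the reacting atoms in `CC(=O)[N-:5]/[N+:9](C)=[N:4]/C.C1CC1[CH:3]=[CH2:8]>>CC(=O)[N:5]1[N:9](C)[N:4](C)[C@@H:3](C2CC2)[CH2:8]1`. On the left, `C/[N:4]=[N+:9](\C)[N-:5]C(C)=O` is a chain of three nitrogens: N5 at one end carries an acetyl group and a formal negative charge, N9 in the middle carries a methyl group and a formal positive charge, and N4 at the other end carries a methyl group, with a double bond between N9 and N4. Its partner `[CH2:8]=[CH:3]C1CC1` has a double bond between C3 and C8, with a cyclopropyl group on C3 and two hydrogens on C8, a plain methylene end. As drawn, from left to right, this step is a 1,3-dipolar cycloaddition of an azimine to an alkene. The right-hand side is one molecule, `CC(=O)[N:5]1[CH2:8][C@H:3](C2CC2)[N:4](C)[N:9]1C`, with a five-membered ring of three nitrogens and two carbons. Two new bonds close it: N4-C3 forms and joins the methyl-bearing nitrogen to the carbon with the cyclopropyl group, and N5-C8 forms and joins the acetyl-bearing nitrogen to the methylene end. N4-N9 drops to a single bond, and C3-C8 drops to a single bond. The formal charges on N5 and N9 are gone in the drawn product. C3 is a stereocentre there, drawn with one configuration. The two reaction energies told here are taken between the separate, relaxed molecules of the two sides, as the product side's energy less the reactant side's; the geometries, the harmonic frequencies and the energies all come from one level, B3LYP-D3(BJ)/def2-SVP in the gas phase; the class is one in which two molecules become one. This step's reaction energy is -46.8 kcal/mol in electronic energy and -41.9 kcal/mol with zero-point energy: a correction of +4.9 kcal/mol. Zero-point energy is what vibrations hold even at absolute zero; where two molecules join, part of their translation and rotation turns into new vibrations, which add to the product side's zero-point energy. Whatever the class, over 22,029 computed steps in which two molecules become one, the largest with 28 non-hydrogen atoms, the median of the corrections is +4.5 kcal/mol and four in five fall between +3.4 kcal/mol and +5.6 kcal/mol; a step of an unknown class can go by this: add 4.5 kcal/mol to its electronic reaction energy, give or take 1.1 kcal/mol. That margin comes from the classes counted, most of them cycloadditions, and holds less often outside them. Narrowed to this class (232 counted steps) the median correction is +4.6 kcal/mol and four in five fall between +4.2 kcal/mol and +5.1 kcal/mol; this step's own correction lies inside that range. The class's rule gives a further step's reaction energy with zero-point energy as its electronic reaction energy plus 4.6 kcal/mol, give or take 0.5 kcal/mol, that range's farthest reach from its median; both margins are on the correction between the two kinds of energy, neither on the level's own error. Here the rule by the count of molecules yields -42.3 kcal/mol and the calculation -41.9 kcal/mol: a gap of 0.4 kcal/mol, inside that rule's margin of 1.1 kcal/mol. The class's rule on this step: -46.8 kcal/mol plus 4.6 kcal/mol gives -42.2 kcal/mol, 0.3 kcal/mol from the computed -41.9 kcal/mol, inside the class's margin of 0.5 kcal/mol; the nearer estimate is the class's.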